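Start with what sits on the reacting atoms, as drawn in `[N-:1]=[N+:7]=[O:2].C[C:4]#[C:3]c1ccc(Cl)cc1>>C[c:4]1[n:1][n:7][o:2][c:3]1-c1ccc(Cl)cc1`. The step drawn here, read from left to right, is a 1,3-dipolar cycloaddition of nitrous oxide to an alkyne. In the alkyne `C[C:4]#[C:3]c1ccc(Cl)cc1`, the two triple-bonded carbons carry different groups: C4 bears a methyl group, and C3 bears a phenyl ring with a chlorine para to the alkyne. The other molecule, `[N-:1]=[N+:7]=[O:2]`, has three atoms joined in the order N1, N7, O2. N1 is the terminal nitrogen and has the formal negative charge, N7 is the middle nitrogen and has the formal positive charge, and O2 is the terminal oxygen. Two new bonds are made between the molecules: O2-C3 forms and N1-C4 forms. The product `C[c:4]1[n:1][n:7][o:2][c:3]1-c1ccc(Cl)cc1` has a five-membered ring made of C3, C4, N1, N7 and O2, with no formal charge on any of them. The triple bond C3-C4 of the alkyne is a ring bond in that product. N7-N1 and O2-N7, each drawn double in the reactant, are ring bonds there too. Barriers are told in electronic energy, at B3LYP-D3(BJ)/def2-SVP; no structure was relaxed in a solvent model: each such model acts on the gas-phase geometries as they are; each barrier stands above the separated molecules. For this step a barrier of 26.4 kcal/mol in a conductor-like polarizable continuum model of acetonitrile stands beside one of 25.7 kcal/mol in the SMD (solvation model based on density) continuum model of acetonitrile, and the shift is -0.7 kcal/mol. Taking the 99 counted steps of the class together, eight of ten shifts lie from -1.2 kcal/mol to -0.7 kcal/mol, around a median of -1.1 kcal/mol; this step, itself counted, lies at the upper edge of that span. Turning to a further step of this class, the estimate of the barrier in the SMD model of acetonitrile is the value in the conductor-like model of acetonitrile less 1.1 kcal/mol; the margin on that is 0.4 kcal/mol (so far does the span reach from its median); the margin speaks of the shift alone and leaves open whether either model is right. Taking this step as the case, 26.4 kcal/mol less 1.1 kcal/mol is 25.3 kcal/mol; computed in the SMD model of acetonitrile, the barrier is 25.7 kcal/mol; the gap, 0.4 kcal/mol, lies inside the margin; the barrier in the conductor-like model of acetonitrile, left as it is, lies 0.7 kcal/mol from the value computed in the SMD model of acetonitrile.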